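Look at the two molecules before anything else. The alkene is `CO/[CH:5]=[CH:7]/C#N`: C5 carries a methoxy group and a hydrogen, C7 carries a cyano group and a hydrogen, and the two substituents stand trans across the double bond. The peracid is `C[C:1](=[O:8])[O:4][OH:6]`: C1 bears a methyl group, the carbonyl oxygen O8 and the peroxide oxygen O4, and O4 is joined to the terminal oxygen O6, which holds H6.

What has to happen? The products are the epoxide `CO[C@H:5]1[C@H:7](C#N)[O:6]1` and the acid `C[C:1]([OH:8])=[O:4]`. O6 ends up in a three-membered ring, so C5-O6 forms and C7-O6 forms. O6-O4 breaks, O6-H6 breaks, and H6-O8 forms. In the drawing C5-C7 drops to a single bond, and the carbonyl function of the acid moves from O8 to O4.

Now suppose you had only these drawings. The forecaster reasoned that the methoxy group pushes electron density toward C7 while the cyano group takes some of it away again. It reasoned that the oxygen would therefore reach C7 first, since positive character at C5 should be steadied by the neighbouring methoxy oxygen. The closure at C5 was expected to wait until the peroxide bond is already stretched, so that O6-O4 should change before C5-O6. The forecaster pictured the hydrogen transfer riding along in the same single stage, with no intermediate anywhere. For the height of the barrier, the forecaster judged the alkene to be of ordinary reactivity and expected a value in the middle of the usual range for such oxygen transfers. The forecaster also expected a central transition state, with a geometry that would lie between reactants and epoxide.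

Two conventions before we walk the path. For the energies, the level is B3LYP-D3(BJ)/def2-SVP in the gas phase and the energies are given in electronic energy, unless something else is named; a barrier is counted from the complex of the two partners. For the bonds, bond orders are Wiberg bond orders in the IAO basis.

Start on the way up and keep your eye on the peroxide bond and on the two carbon-oxygen contacts: 26% into the stretch of the path in which the bonds change, the electronic energy at B3LYP-D3(BJ)/def2-SVP in the gas phase stands at 22.1 kcal/mol above the complex of the two partners; C5-O6 is 2.38 Å long (bond order 0.11), C7-O6 is 2.06 Å long (0.24), H6-O8 is 1.58 Å long (0.16), O6-H6 is 1.01 Å long (0.70), O6-O4 is 1.77 Å long (0.63).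

Where is the top? In the calculation, the transition state comes at 40% of the stretch of the path in which the bonds change. On its position: the blind forecast that the transition state would be central does not hold: judged by how far the bond changes have come, the transition state is early. The two carbon-oxygen bonds can be set side by side there: at the transition state, C7-O6 is further along than C5-O6. And the hydrogen? At the transition state, O6-O4 is further along than O6-H6.

How high is that top? The path's own level has a 24.6 kcal/mol barrier in electronic energy above the complex of the two partners at B3LYP-D3(BJ)/def2-SVP in the gas phase. A single-point energy on the same geometry yields a 34.3 kcal/mol barrier in electronic energy above the complex of the two partners at ωB97M-V/def2-TZVP//B3LYP-D3(BJ)/def2-SVP in the gas phase. The blind forecast of 16.0 kcal/mol for the barrier in electronic energy above the complex of the two partners at B3LYP-D3(BJ)/def2-SVP in the gas phase came out 8.6 kcal/mol too low.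

Now go past the top and look at H6, and at what remains to be done at C5: 76% into the stretch of the path in which the bonds change, the electronic energy at B3LYP-D3(BJ)/def2-SVP in the gas phase stands at 1.9 kcal/mol below the complex of the two partners; C5-O6 is 2.00 Å long (bond order 0.49), C7-O6 is 1.48 Å long (0.91), H6-O8 is 1.02 Å long (0.65), O6-H6 is 1.50 Å long (0.20), O6-O4 is 2.25 Å long (0.05).

In what sequence do the bonds change over the whole path? For the peroxide bond and the hydrogen, along the path O6-O4 changes before O6-H6. The two bonds to H6 can be taken as a pair: along the path H6-O8 and O6-H6 change together. Between the two ring bonds, along the path C5-O6 lags behind C7-O6. As for the peroxide bond against the closure at C5, the blind forecast that O6-O4 would change before C5-O6 along the path holds: along the path O6-O4 changes before C5-O6. One question is left, the shape of the path as a whole, and here the forecast that the path would run in one stage holds: the path has a single stage.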